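`Fc1ccccc1[C:3]#[N+:8][S-:4].c1coc([C:2]#[CH:5])n1>>Fc1ccccc1-[c:3]1[n:8][s:4][c:2](-c2ncco2)[cH:5]1`

`CCC[C:3]#[N+:8][S-:4].c1coc([C:2]#[CH:5])n1>>CCC[c:3]1[n:8][s:4][c:2](-c2ncco2)[cH:5]1`

One class holds both reactions shown: taken from left to right as drawn, either one is a 1,3-dipolar cycloaddition of a nitrile sulfide to an alkyne.

One swap separates the two reactions: the group on C3 is 2-fluorophenyl in the 2-fluorophenyl member and propyl in the propyl member. The left-hand side of each holds two molecules. One is a nitrile sulfide, with C3 triply bonded to N8, N8 singly bonded to S4, a formal positive charge on N8 and a formal negative charge on S4. The other, the same molecule in both members, is a terminal alkyne: C5 carries the hydrogen, C2 carries an oxazole ring through that ring's carbon between oxygen and nitrogen, and C5-C2 is the triple bond.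

The right-hand side of each is one neutral molecule, an isothiazole, which is a five-membered ring. Its ring path runs C3, N8, S4, C2, C5 and back to C3. Two bonds are new on this side: C3-C5 and S4-C2. No drawn bond is gone outright; the two formal charges are gone. C3-N8 and C5-C2, both triple on the left-hand side, are ring bonds of the isothiazole on the right-hand side.

The changed group stands directly on C3, an atom whose bonds change, on both sides; on the right-hand side C3 is the ring carbon between N8 and C5. In the propyl member the group joins C3 through the end carbon of its three-carbon chain. In the 2-fluorophenyl member it joins through a benzene ring carbon, and the fluorine stands on the ring carbon next to that one.

Only the kind of energy changes; level and medium stay B3LYP-D3(BJ)/def2-SVP and the gas phase; the four numbers rest on the structures optimised at B3LYP-D3(BJ)/def2-SVP, on which the harmonic frequencies are computed at the same level; either member's reaction energy is a difference between the separate, relaxed molecules of the two sides: right-hand side less left-hand side; lower means more negative or less positive, and a lower member is named only where the two differ by more than 1.0 kcal/mol; in the zero-point-corrected energy each molecule's electronic energy is raised by the zero-point energy of its harmonic vibrations.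

In electronic energy, -85.7 kcal/mol is computed as the reaction energy of the 2-fluorophenyl member, -84.6 kcal/mol as that of the propyl member; the two differ by 1.1 kcal/mol, with the 2-fluorophenyl member the lower.

The 2-fluorophenyl member's reaction energy in the zero-point-corrected energy amounts to -81.6 kcal/mol, the propyl member's to -80.5 kcal/mol: the 2-fluorophenyl member is lower in reaction energy by 1.1 kcal/mol.

Run the propyl member's reaction forwards and the 2-fluorophenyl member's backwards, on paper: the energy of that exchange is the propyl member's reaction energy less the 2-fluorophenyl member's.

The shifts from electronic energy to the zero-point-corrected energy are +4.1 kcal/mol (the 2-fluorophenyl member) and +4.1 kcal/mol (the propyl member); the difference is +1.1 kcal/mol both times: unchanged to the tenth.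

In this class, where 363 pairs of 281 reactions are counted, this change of the kind of energy shifts a reaction energy by 4.0 kcal/mol and the difference within a pair by 0.1 kcal/mol, median sizes; in eight pairs out of ten the difference changes by at most 0.3 kcal/mol; a lower member is named in electronic energy in 186 pairs; in the zero-point-corrected energy that member stays lower in 178, gives way in none, and the call is too close in 8; this pair was itself counted.

If the pair is a new one of this class, take the difference in the zero-point-corrected energy to be its value in electronic energy: within 0.3 kcal/mol of that value eight times out of ten; of the 186 ranked pairs the ranking survives in 178; one reaction energy alone shifts by 4.0 kcal/mol in the median, at least double the 0.1 kcal/mol of a difference; whether the harmonic treatment is right in itself, these counts do not say.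

The rule holds exactly here: the difference is the same to the tenth at both settings; the 2-fluorophenyl member stays the lower member, in electronic energy and in the zero-point-corrected energy.

How often such an estimate holds was counted on some computed cases of the class; for further cases it may hold less often.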